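`Br[C:4]#[N+:9][O-:3].CC(C)C(=O)[CH:6]=[CH2:7]`

The ring in which the bonds change has five members: C4, N9 and O3 of the bromonitrile oxide `Br[C:4]#[N+:9][O-:3]`, and C6 and C7 of the enone `CC(C)C(=O)[CH:6]=[CH2:7]`. In the first partner C4 carries the bromine and is drawn with a triple bond to N9, which bears the formal positive charge; O3, at the other end of the three-atom unit, bears the formal negative charge. In the second partner C6 is the alkene carbon attached to the carbonyl group, whose other substituent is an isopropyl group, and C7 is the terminal methylene carbon. The product `CC(C)C(=O)[C@@H:6]1[C:4](Br)=[N:9][O:3][CH2:7]1` is a five-membered heterocycle. Reading the two drawings against each other gives the list of changes. C4-C6 forms, and O3-C7 forms. C6-C7 drops to a single bond. C4-N9, drawn triple in the reactant, is drawn double in the product. The acyl group therefore ends on the ring carbon next to the brominated carbon, and the ring oxygen is attached to the methylene group. The transition state located for this orientation has the enone s-cis.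

The drawings leave several things open. Where do C4, C6, O3 and C7 stand at the start of the stretch in which the bonds change, and what is the energy there? Where on that stretch does the transition state lie, and how high is it? Do the two new bonds change together or one after the other?

Two conventions are needed for what comes next. For the energies, what follows is electronic energy at B3LYP-D3(BJ)/def2-SVP in the gas phase wherever nothing else is named, with each barrier counted from the complex of the two partners. For the bonds, by bond order is meant the Wiberg bond order in the IAO basis, by charge the IAO charge.

The place to begin is the reactant end of the stretch, with attention to the two separations across which the ring closes. In the calculation, at 1% of the stretch of the path in which the bonds change the electronic energy at B3LYP-D3(BJ)/def2-SVP in the gas phase is 5.1 kcal/mol above the complex of the two partners, with C4-C6 at 2.70 Å (bond order 0.04), O3-C7 at 2.56 Å (0.06).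

The next thing to examine is the top of the profile, again through the same two contacts and their bond orders. The computed path shows that at 34% of that stretch the energy is 9.9 kcal/mol, with C4-C6 at 2.32 Å (bond order 0.23), O3-C7 at 2.25 Å (0.24). This point is the saddle point itself: the transition state comes at 34% of the stretch of the path in which the bonds change. The height of the profile is accordingly a barrier of 9.9 kcal/mol in electronic energy above the complex of the two partners at B3LYP-D3(BJ)/def2-SVP in the gas phase. A single-point energy on the same geometries with the second functional yields a barrier of 12.7 kcal/mol in electronic energy above the complex of the two partners at ωB97M-V/def2-TZVP//B3LYP-D3(BJ)/def2-SVP in the gas phase.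

There remains the question of sequence between the carbon-carbon and the oxygen-carbon contact, which a reading at one place on the path does not address. Followed over the whole stretch, along the path O3-C7 and C4-C6 change together.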